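`COC(=O)[C:1]1=[C:10](Br)[N:5](C)[C:8](=[O:6])[C:3]1=[O:4]`

Reading the reactant as drawn: a five-membered ring of C1, C10, N5, C8 and C3, with the methyl ester group on C1, bromine on C10, a methyl group on N5, and two neighbouring carbonyl groups, C8 with O6 and C3 with O4. C1 and C10 share the one carbon-carbon double bond of the ring, with the ester group at one end of it and the bromine at the other. C8 is the amide carbonyl carbon, bonded to the ring nitrogen on one side and to the ketone carbon C3 on the other. The step as drawn: `COC(=O)[C:1]1=[C:10](Br)[N:5](C)[C:8](=[O:6])[C:3]1=[O:4]>>COC(=O)[C:1](/[C:10](Br)=[N:5]/C)=[C:3]=[O:4].[C-:8]#[O+:6]`. As drawn, from left to right, this step is a loss of carbon monoxide from a pyrrole-2,3-dione to an imidoylketene.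

Two bonds break, and both are bonds to C8: N5-C8 and C8-C3. That releases C8 and O6 as one small molecule and opens the ring. No bond to the ester group, the bromine or the methyl group changes in this step. C8-O6 rises from the double bond drawn in the reactant to the triple bond drawn in carbon monoxide, with a formal minus charge on C8 and a formal plus charge on O6. In the open chain, N5-C10 rises to a double bond, and C10 now bears bromine, C1 and the doubly bonded N5, which also bears its methyl group. C3-C1 rises to a double bond, which gives the ketene unit: C3 now bears just O4 and C1. C1-C10 drops to a single bond, and this bond links the ketene unit to the new imine unit.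

Geometries from B3LYP-D3(BJ)/def2-SVP; on them electronic energies in the gas phase, barriers from the reactant at its lowest located minimum. This step's barrier is 41.0 kcal/mol at B3LYP-D3(BJ)/def2-SVP and 36.3 kcal/mol at B3LYP-D3(BJ)/def2-TZVP: it moves by -4.7 kcal/mol. The class's own record, 125 steps computed alike: a median move of -5.1 kcal/mol, eight of ten from -5.6 kcal/mol to -4.6 kcal/mol: this step lies inside that span. A next step of this class computed alike: its barrier at B3LYP-D3(BJ)/def2-SVP plus the class's median, give or take 0.5 kcal/mol, is what to expect at B3LYP-D3(BJ)/def2-TZVP: it held in eight of ten or more of these steps. On this step itself 41.0 kcal/mol with the median added gives 35.9 kcal/mol, 0.4 kcal/mol from the 36.3 kcal/mol at B3LYP-D3(BJ)/def2-TZVP: within that allowance; without the median added the miss is 4.7 kcal/mol; this step is itself among the 125 steps counted.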